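What stands on the reacting atoms? In the diene `FC(F)(F)/[CH:5]=[CH:6]/[CH:1]=[CH2:7]` the trifluoromethyl group sits on C5, while C7 is a plain methylene end. In the partner `O=C/[CH:3]=[CH:4]/Cl` the aldehyde group hangs on C3 and the chlorine on C4. C7-C4 forms and C5-C3 forms, so a cyclohexene closes, `O=C[C@@H:3]1[C@H:5](C(F)(F)F)[CH:6]=[CH:1][CH2:7][C@H:4]1Cl`, in which the carbons bearing the trifluoromethyl group, the aldehyde group and the chlorine stand in a row. At the saddle point the reacting atoms form a ring of six atoms, endo, with the diene s-cis.

How high should the climb be? The forecaster reasoned that the aldehyde group makes the enal a good acceptor of electrons, but that the trifluoromethyl group pulls the diene's own electrons down as well. It reasoned that the match of the two partners would therefore be weak. The forecaster also thought that joining two substituted carbons would cost extra, so a barrier above that of a simple activated cycloaddition was expected. For the reaction energy, the forecaster argued that trading two pi bonds for two sigma bonds should pay well. It reasoned that three neighbouring substituents on the ring would trim the gain, and that the lost conjugation of the aldehyde group would trim it too.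

Before any energy, what is being counted? The convention is this: unless something else is named, an energy here is an electronic energy at ωB97M-V/def2-TZVP on geometries from B3LYP-D3(BJ)/def2-SVP in the gas phase, and a barrier is counted from the separated molecules. For this saddle point the calculation gives a barrier of 17.7 kcal/mol in electronic energy above the separated molecules at ωB97M-V/def2-TZVP//B3LYP-D3(BJ)/def2-SVP in the gas phase. On the height of the climb, the blind forecast of 27.0 kcal/mol for the barrier in electronic energy above the separated molecules at ωB97M-V/def2-TZVP//B3LYP-D3(BJ)/def2-SVP in the gas phase came out 9.3 kcal/mol too high. The product side comes with a -46.1 kcal/mol reaction energy in electronic energy between the separate, relaxed molecules of the two sides at ωB97M-V/def2-TZVP//B3LYP-D3(BJ)/def2-SVP in the gas phase. The blind forecast of -31.0 kcal/mol for the reaction energy in electronic energy between the separate, relaxed molecules of the two sides at ωB97M-V/def2-TZVP//B3LYP-D3(BJ)/def2-SVP in the gas phase came out 15.1 kcal/mol too high.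

What does each further kind of energy do to the same saddle point? As a start, going from electronic energy to electronic energy with zero-point energy at B3LYP-D3(BJ)/def2-SVP in the gas phase raises the barrier, counted from the separated molecules, by 2.0 kcal/mol. The enthalpy version is a barrier of 18.7 kcal/mol in enthalpy above the separated molecules at ωB97M-V/def2-TZVP//B3LYP-D3(BJ)/def2-SVP in the gas phase. With the free energy comes a barrier of 33.5 kcal/mol in free energy (harmonic, 1 atm) above the separated molecules at ωB97M-V/def2-TZVP//B3LYP-D3(BJ)/def2-SVP in the gas phase. How are soft vibrations to be handled? After Grimme, the entropy of each vibration lies between that of a harmonic oscillator and that of a free rotor, closer to the rotor the softer the vibration, while zero-point energy and enthalpy stay harmonic. That treatment yields a barrier of 34.2 kcal/mol in free energy (low modes after Grimme, 1 atm) above the separated molecules at ωB97M-V/def2-TZVP//B3LYP-D3(BJ)/def2-SVP in the gas phase. Changing the standard state as well leaves a barrier of 32.3 kcal/mol in free energy (low modes after Grimme, 1 M) above the separated molecules at ωB97M-V/def2-TZVP//B3LYP-D3(BJ)/def2-SVP in the gas phase.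

From where else can one count? The two partners form a complex, and from it the optimised structures yield a barrier of 19.0 kcal/mol in electronic energy above the complex of the two partners at ωB97M-V/def2-TZVP//B3LYP-D3(BJ)/def2-SVP in the gas phase. In the free energy of the same treatment and standard state one finds a barrier of 22.1 kcal/mol in free energy (low modes after Grimme, 1 M) above the complex of the two partners at ωB97M-V/def2-TZVP//B3LYP-D3(BJ)/def2-SVP in the gas phase. How far apart do the two zeros lie on the geometry level itself? There, counted from the complex of the two partners the barrier in electronic energy at B3LYP-D3(BJ)/def2-SVP in the gas phase is 4.5 kcal/mol higher than counted from the separated molecules. One caution: in a basis of this size each partner borrows the other's basis functions once the two are close, which lowers the complex and the transition state by a few kcal/mol against the separated molecules (basis-set superposition).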